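How high is the barrier of this step, when several different numbers could all be quoted for it?

Let us start from the drawing, `C[Se@@:4]([CH2:6][C:2](c1cccc([N+](=O)[O-])c1)=[CH2:5])=[O:1]>>C[Se:4][O:1][CH2:5][C:2](c1cccc([N+](=O)[O-])c1)=[CH2:6]`, and read the groups off it. On the left, Se4 carries a methyl group, the oxygen O1 and the methylene carbon C6. C6 is joined to C2, and C2 bears a phenyl ring with a nitro group in the meta position. C2 is also double-bonded to C5, a methylene end. On the right, O1 stands between Se4 and C5, and the methyl group is still on Se4. Comparing the two sides, you can see that the C5-O1 bond forms and the C6-Se4 bond breaks. As drawn, C2-C6 rises to a double bond, C5-C2 drops to a single bond, and Se4-O1 drops to a single bond. At the transition state the reacting atoms form a ring of five atoms.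

As drawn, from left to right, this step is a [2,3]-sigmatropic rearrangement of an allylic sulfoxide or selenoxide (the Mislow-Evans type).

Before any number, consider what one might reason from these structures alone. The forecaster reasoned that O1 would be strongly nucleophilic because the selenium-oxygen bond was semipolar. The forecaster thought that selenium would lengthen its bond to C6 easily. The forecaster assumed that the nitrophenyl group and the methyl group would matter little for the barrier. The forecaster argued that the new carbon-oxygen bond would be much stronger than the lost carbon-selenium bond. The forecaster concluded that selenium would make the shift easy and that the step would run clearly downhill.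

Now we need a convention, since a number means nothing without one. Unless the sentence names something else, read every energy as electronic energy at ωB97M-V/def2-TZVP on geometries from B3LYP-D3(BJ)/def2-SVP in the gas phase and every barrier as measured from the reactant at its lowest located minimum.

On that footing, the calculation arrives at a barrier that comes to 15.9 kcal/mol in electronic energy above the reactant at its lowest located minimum at ωB97M-V/def2-TZVP//B3LYP-D3(BJ)/def2-SVP in the gas phase. The blind forecast of 13.0 kcal/mol for the barrier in electronic energy above the reactant at its lowest located minimum at ωB97M-V/def2-TZVP//B3LYP-D3(BJ)/def2-SVP in the gas phase turned out 2.9 kcal/mol too low.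

That figure is the bare electronic energy, and the other kinds of energy come in turn. Zero-point energy comes next, with a barrier that comes to 15.5 kcal/mol in electronic energy with zero-point energy above the reactant at its lowest located minimum at ωB97M-V/def2-TZVP//B3LYP-D3(BJ)/def2-SVP in the gas phase. Enthalpy brings a barrier that comes to 15.2 kcal/mol in enthalpy above the reactant at its lowest located minimum at ωB97M-V/def2-TZVP//B3LYP-D3(BJ)/def2-SVP in the gas phase. The harmonic treatment of free energy yields a barrier that comes to 16.1 kcal/mol in free energy (harmonic, 1 atm) above the reactant at its lowest located minimum at ωB97M-V/def2-TZVP//B3LYP-D3(BJ)/def2-SVP in the gas phase. Treating the low modes after Grimme gives a barrier that comes to 16.0 kcal/mol in free energy (low modes after Grimme, 1 atm) above the reactant at its lowest located minimum at ωB97M-V/def2-TZVP//B3LYP-D3(BJ)/def2-SVP in the gas phase.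

One more choice remains. The standard state of a free energy names the pressure or concentration at which every species is taken to be present, a gas pressure for gases and a molar concentration for dissolved species. On the molar standard state, the harmonic treatment yields a barrier that comes to 16.1 kcal/mol in free energy (harmonic, 1 M) above the reactant at its lowest located minimum at ωB97M-V/def2-TZVP//B3LYP-D3(BJ)/def2-SVP in the gas phase. The low-mode treatment there gives a barrier that comes to 16.0 kcal/mol in free energy (low modes after Grimme, 1 M) above the reactant at its lowest located minimum at ωB97M-V/def2-TZVP//B3LYP-D3(BJ)/def2-SVP in the gas phase.

Now hold the structures fixed and change the method instead. Level after level on the same structures (the saddle point and the minima on both sides, from B3LYP-D3(BJ)/def2-SVP), the barrier in electronic energy above the reactant at its lowest located minimum in the gas phase reads 8.4 kcal/mol at B3LYP-D3(BJ)/def2-SVP, 13.5 kcal/mol at PBE0-D3(BJ)/def2-TZVP, 17.1 kcal/mol at ωB97X-D/def2-TZVP and 15.9 kcal/mol at ωB97M-V/def2-TZVP. Taken against the level that made the geometries, in electronic energy in the gas phase, the change from B3LYP-D3(BJ)/def2-SVP to PBE0-D3(BJ)/def2-TZVP//B3LYP-D3(BJ)/def2-SVP raises the barrier, counted from the reactant at its lowest located minimum, by 5.1 kcal/mol. For the other range of comparison, in electronic energy in the gas phase, the change from B3LYP-D3(BJ)/def2-SVP to ωB97X-D/def2-TZVP//B3LYP-D3(BJ)/def2-SVP raises the barrier, counted from the reactant at its lowest located minimum, by 8.7 kcal/mol.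

Last, let us see where the step leads. The path opens with a reaction energy that comes to -19.7 kcal/mol in electronic energy between the minima at the two ends of the path at B3LYP-D3(BJ)/def2-SVP in the gas phase. The step ends with a reaction energy that comes to -15.2 kcal/mol in electronic energy between the minima at the two ends of the path at ωB97M-V/def2-TZVP//B3LYP-D3(BJ)/def2-SVP in the gas phase. The calculation also has a reaction energy that comes to -14.5 kcal/mol in electronic energy between the reactant and the product, each at its lowest located minimum at ωB97M-V/def2-TZVP//B3LYP-D3(BJ)/def2-SVP in the gas phase. The blind forecast of -12.0 kcal/mol for the reaction energy in electronic energy between the reactant and the product, each at its lowest located minimum at ωB97M-V/def2-TZVP//B3LYP-D3(BJ)/def2-SVP in the gas phase turned out 2.5 kcal/mol too high.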